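`C/[N:7]=[C:9](\C)[O:2][c:1]1ccccc1F>>C[N:7]([C:9](C)=[O:2])[c:1]1ccccc1F`

`Cc1cccc[c:1]1[O:2]/[C:9](C)=[N:7]/C>>Cc1cccc[c:1]1[N:7](C)[C:9](C)=[O:2]`

Each of the two reactions drawn here, read from left to right, is a Chapman rearrangement.

The reacting skeleton is the same in the fluoro member and the methyl member: a benzene ring joined through O2 to C9, the central carbon of an imidate unit. C9 carries a methyl group and a double bond to N7, and N7 carries a methyl group of its own. In each reaction the aryl ring passes from oxygen to nitrogen, with C1, the ring carbon bearing O2, as the atom that changes partners. The C1-N7 bond forms and the C1-O2 bond breaks. O2-C9 rises to a double bond, and C9-N7 drops to a single bond. The one group that is changed sits on the ring carbon next to C1: a fluorine atom in the fluoro member, a methyl group in the methyl member. That ring carbon neither gains nor loses a bond, whereas its neighbour C1 does both. Each product is a tertiary amide: C9 now bears O2 as its carbonyl oxygen, along with its methyl group and N7, and N7 bears its methyl group, C9 and the substituted ring through C1.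

The zero of both barriers is the reactant at its lowest located minimum; the geometries come from B3LYP-D3(BJ)/def2-SVP for both levels; the barriers are given in electronic energy, in the gas phase; at 1.0 kcal/mol or less a gap counts as too close to call. The barriers at B3LYP-D3(BJ)/def2-SVP are 40.7 kcal/mol for the fluoro member and 41.5 kcal/mol for the methyl member; at 0.8 kcal/mol apart the two are too close to call. At ωB97M-V/def2-TZVP, the fluoro member has a barrier of 41.2 kcal/mol and the methyl member one of 42.5 kcal/mol, a gap of 1.3 kcal/mol with the fluoro member as the lower. The change from B3LYP-D3(BJ)/def2-SVP to ωB97M-V/def2-TZVP moves the fluoro member's barrier by +0.5 kcal/mol and the methyl member's by +1.0 kcal/mol; the gap, the methyl member's barrier less the fluoro member's, goes from +0.8 kcal/mol to +1.3 kcal/mol: a move of 0.5 kcal/mol. With 178 pairs of 132 reactions of this class counted, a single barrier moves by a median of 0.5 kcal/mol, the gap of a pair by a median of 0.5 kcal/mol, signs left aside; eight of ten gaps stay within 1.0 kcal/mol; 99 of the pairs have a gap that is called at B3LYP-D3(BJ)/def2-SVP: at ωB97M-V/def2-TZVP the order is kept in 79 of these, turned round in none and too close to call in 20; this pair is among those counted. As for a further pair of this class, the gap at ωB97M-V/def2-TZVP is usually found within 1.0 kcal/mol of the gap at B3LYP-D3(BJ)/def2-SVP; a barrier by itself moves by 0.5 kcal/mol in the median, no further than a gap (0.5 kcal/mol); what is counted is what the change of level does to a pair's gap, not the error of either level. This pair's gap moves by 0.5 kcal/mol, within the allowance of 1.0 kcal/mol; and an order that cannot be called at B3LYP-D3(BJ)/def2-SVP is called at ωB97M-V/def2-TZVP: the lower barrier is the fluoro member's.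

How often such an estimate holds was counted on some computed cases of the class; for further cases it may hold less often.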